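A: Start with the ring as drawn, `CC(C)[C:6]1=[C:3](C(F)(F)F)[CH2:9][N:4]=[N:1][CH2:5]1`. The ring has six atoms. C6 carries the isopropyl group and C3 carries the trifluoromethyl group, and a double bond joins these two carbons. C9 is a methylene group next to C3, and C5 is a methylene group next to C6. N1 and N4 form the azo unit, with N4 bonded to C9 and N1 bonded to C5.

B: So neither substituent sits on a carbon bonded to nitrogen?

A: Right. Each one stands on the neighbouring carbon, one atom away from a carbon-nitrogen bond. Here is the reaction as drawn: `CC(C)[C:6]1=[C:3](C(F)(F)F)[CH2:9][N:4]=[N:1][CH2:5]1>>CC(C)[C:6]([C:3](C(F)(F)F)=[CH2:9])=[CH2:5].[N:4]#[N:1]`.

As drawn, from left to right, this step is a retro-Diels-Alder loss of dinitrogen from a 3,6-dihydropyridazine to a diene.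

B: Which bonds have to change to get from the ring to those two products?

A: Two bonds break, C9-N4 and C5-N1. C9-C3 and C6-C5 rise to double bonds, and C3-C6 drops to a single bond. N1 and N4 leave as dinitrogen, joined by a triple bond. In the drawn diene, C3 holds the trifluoromethyl group and the methylene end C9, while C6 holds the isopropyl group and the methylene end C5.

B: What would one expect from these structures alone, with no calculation at hand?

A: A blind forecaster worked from just that. The forecaster reasoned that both carbon-nitrogen bonds would break in one concerted process, and it expected a single stage with no intermediate. The forecaster expected a strongly exothermic step, and it reasoned that such a step would have an early transition state. The forecaster reasoned that the stability of dinitrogen would keep the barrier moderate.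

B: And the two substituents? They differ a good deal, so would the two sides of the ring be expected to behave alike?

A: The forecaster expected only a slight asymmetry. The forecaster argued that C9-N4, on the trifluoromethyl side, would be marginally weaker. It reasoned that partial radical character at that carbon should be somewhat stabilised by the neighbouring substituted alkene. The forecaster concluded that C9-N4 would change before C5-N1.

B: Then let us follow the path from the reactant end. What conventions do we need?

A: Two of them. Unless something else is named, an energy here is an electronic energy at B3LYP-D3(BJ)/def2-SVP in the gas phase, and a barrier is counted from the minimum at the reactant end of the path. Also, by bond order is meant the Wiberg bond order in the IAO basis.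

B: Which atoms should we watch?

A: C9, N4, C5 and N1, the ends of the two bonds that break. Here they are on the climb: 25% into the stretch of the path in which the bonds change, the electronic energy at B3LYP-D3(BJ)/def2-SVP in the gas phase stands at 10.5 kcal/mol above the minimum at the reactant end of the path; C9-N4 is 1.77 Å long (bond order 0.65), C5-N1 is 1.83 Å long (0.61).

B: Where on that stretch does the saddle point lie, and how high is it?

A: The transition state comes at 29% of the stretch of the path in which the bonds change. On its place along the path, the blind forecast that the transition state would be early does not hold: judged by how far the bond changes have come, the transition state is central. The climb to it comes out as a 10.7 kcal/mol barrier in electronic energy above the minimum at the reactant end of the path at B3LYP-D3(BJ)/def2-SVP in the gas phase. Right beside it stands a 13.6 kcal/mol barrier in electronic energy above the minimum at the reactant end of the path at ωB97M-V/def2-TZVP//B3LYP-D3(BJ)/def2-SVP in the gas phase. For the height, the blind forecast of 33.0 kcal/mol for the barrier in electronic energy above the minimum at the reactant end of the path at B3LYP-D3(BJ)/def2-SVP in the gas phase came out 22.3 kcal/mol too high.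

B: Now the two carbon-nitrogen bonds. How do they compare at the saddle point, and where along the stretch does each reach its midpoint?

A: C5-N1 and C9-N4 are about equally far along at the transition state. Along the stretch, C9-N4 is half changed at 36% of the stretch of the path in which the bonds change, and C5-N1 is half changed at 34% of that stretch.

B: So what can be said about their sequence?

A: The blind forecast that C9-N4 would change before C5-N1 along the path stays open: the calculation does not settle it.

B: And the overall shape of the path?

A: The forecast that the path would run in one stage holds: along the path the bonds change in one stage.

B: Go past the saddle point, then. How do the same two bonds stand further down the path?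

A: 77% into the stretch of the path in which the bonds change, the electronic energy at B3LYP-D3(BJ)/def2-SVP in the gas phase stands at 10.7 kcal/mol below the minimum at the reactant end of the path; C9-N4 is 2.31 Å long (bond order 0.10), C5-N1 is 2.34 Å long (0.10). The point at 77% of that stretch is not the path's end: its energy stands 19.8 kcal/mol above the minimum at the product end of the path. The step has a reaction energy in electronic energy between the minima at the two ends of the path at B3LYP-D3(BJ)/def2-SVP in the gas phase that comes to -30.5 kcal/mol. This step's reaction energy is better taken from ωB97M-V/def2-TZVP, which on the same geometries gives -35.8 kcal/mol.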